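I read the drawing. Here is the chloro member: `Cl[c:9]1o[cH:6][cH:2][cH:3]1.Fc1cccc([CH:7]=[O:1])c1>>Fc1cccc([C@@H:7]2[C@@H:6]3O[C@@:9](Cl)([CH:3]=[CH:2]3)[O:1]2)c1`. C9 is a furan carbon beside the ring oxygen, and it carries the chlorine. C6 is the furan carbon on the other side of that oxygen, and it carries a hydrogen. C7 is the aldehyde carbon, with the fluorinated aryl ring on it. O1 is its oxygen. Now the second member. I take `CC[c:9]1[cH:3][cH:2][cH:6]o1` where `Cl[c:9]1[cH:3][cH:2][cH:6]o1` stood, and the aldehyde `O=Cc1cccc(F)c1` stays. One group differs: an ethyl group replaces the chlorine on C9.

What must happen? C6-C7 forms. C9-O1 forms. C9 is thus an atom that gains a bond, and the group under change sits right on it. C7-O1 drops to a single bond. C6-C2 and C3-C9 each drop to a single bond, and C2-C3 rises to a double bond. The product is `Fc1cccc([C@H:7]2[O:1][C@:9]3(Cl)[CH:3]=[CH:2][C@H:6]2O3)c1`, where C9 holds the chlorine, the ring oxygen, O1 and C3. The path is exo in both members, and its reacting atoms form a ring of six atoms.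

The forecaster reasoned that the furan would act as the electron-rich partner toward an electron-poor aldehyde. It reasoned that anything feeding electron density into the furan should ease the reaction. An ethyl group on C9 should help as a mild donor through its sigma bonds. A chlorine on C9 should drain the ring through its sigma withdrawal, and its lone pair would give back only a little. The forecaster concluded that the ethyl furan would reach its transition state more easily than the chloro furan. The forecaster also guessed a size for that gap.

Now the energies: unless the sentence names something else, read every energy as electronic energy at ωB97M-V/def2-TZVP on geometries from B3LYP-D3(BJ)/def2-SVP in the gas phase and every barrier as measured from the separated molecules. The blind forecast that the ethyl member would have the lower barrier holds: the barrier in electronic energy above the separated molecules at ωB97M-V/def2-TZVP//B3LYP-D3(BJ)/def2-SVP in the gas phase for the ethyl member, 22.0 kcal/mol, is lower than that for the chloro member, 24.1 kcal/mol. On the size of the gap, the blind forecast of 2.0 kcal/mol for the gap by which the ethyl member would lie below the other, both barriers taken in electronic energy above the separated molecules at ωB97M-V/def2-TZVP//B3LYP-D3(BJ)/def2-SVP in the gas phase, came out 0.1 kcal/mol too small, which counts as a hit. I write it down from the chloro side: the barrier in electronic energy above the separated molecules at ωB97M-V/def2-TZVP//B3LYP-D3(BJ)/def2-SVP in the gas phase of the chloro member lies 2.1 kcal/mol above that of the ethyl member.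

Now I look inside each transition state. By bond order is meant the Wiberg bond order in the IAO basis, by charge the IAO charge, at B3LYP-D3(BJ)/def2-SVP. The change sits on C9, and C9-O1 is the bond I ask about, then C6-C7. I want to know how far each has come, and what the charges on C6, C7 and O1 are. The two members are about the same in the share of its change in bond order that C6-C7 has made, the share of its change in bond order that C9-O1 has made, the charge on C6, the charge on C7 and the charge on O1, all at the transition state. I place each transition state on its path. The transition state is central in both members. Now the atom that carries the group. The charge on C9 at the transition state of the ethyl member, 0.33 e, is more positive than that at the transition state of the chloro member, 0.28 e. What about the far end of the path, where the product stands? The reaction energy in electronic energy between the separate, relaxed molecules of the two sides at ωB97M-V/def2-TZVP//B3LYP-D3(BJ)/def2-SVP in the gas phase for the ethyl member, 1.1 kcal/mol, and that for the chloro member, 1.2 kcal/mol, are about the same. One more pair of barriers remains. The barrier in electronic energy above the separated molecules at B3LYP-D3(BJ)/def2-SVP in the gas phase for the chloro member, 23.6 kcal/mol, is higher than that for the ethyl member, 21.9 kcal/mol.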